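Start with the groups that sit on and next to the reacting atoms in `O=[S@@:2](c1ccccc1)[O:4][CH2:7][C:3]#[C:8]C1CC1>>O=[S@@:2](c1ccccc1)(=[O:4])[C:8](C1CC1)=[C:3]=[CH2:7]`. As drawn, from left to right, this step is a [2,3] rearrangement of a propargyl sulfinate to an allenyl sulfone.

What do you see at sulfur in the sulfinate? S2 carries a phenyl group, an unlabelled oxygen joined by a double bond, and O4 joined by a single bond. What is bonded to O4 besides sulfur? That is C7, a methylene carbon with two hydrogens, which links O4 to the alkyne carbon C3. C3 bears no hydrogen and is triple-bonded to C8, and C8 bears a cyclopropyl group.

Which bonds change on the way to the allenyl sulfone? The new bond C8-S2 forms, joining sulfur to the alkyne carbon that holds the cyclopropyl group, and C7-O4 breaks. O4-S2 rises to a double bond, and S2 in the product carries two doubly bonded oxygens, the phenyl group and C8. C3-C7 rises to a double bond, and the triple bond C8-C3 drops to a double bond. Where does that put C3? It stands between two double bonds, with C7 as a terminal methylene and C8 as a carbon holding the sulfonyl group and the cyclopropyl group. At the saddle point the reacting atoms S2, O4, C7, C3 and C8 form a ring of five atoms.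

The level is B3LYP-D3(BJ)/def2-SVP throughout, and the kind of energy is electronic; barriers are heights above the reactant at its lowest located minimum; no structure was relaxed in a solvent model: each such model acts on the gas-phase geometries as they are. This step has a barrier of 31.7 kcal/mol in the gas phase and one of 31.3 kcal/mol in a conductor-like polarizable continuum model of toluene, and the shift is -0.4 kcal/mol. Looking at all 79 counted steps of this class, a median shift of -1.0 kcal/mol is found, and a span of -1.6 kcal/mol to -0.7 kcal/mol for eight of ten; this step belongs to those counted and lies above that span. For a further step that belongs to this class, take 1.0 kcal/mol off its barrier in the gas phase to estimate the one in the conductor-like model of toluene, in most cases within 0.6 kcal/mol (so far does the span reach from its median); the margin is as wide as the shift scatters in the class and says nothing of a model's accuracy; with 0.6 kcal/mol of margin on 1.0 kcal/mol, eight cases of ten share the sign of the shift, while its size runs from -1.6 kcal/mol to -0.7 kcal/mol. This step's barrier by the rule is 31.7 kcal/mol less 1.0 kcal/mol, which is 30.7 kcal/mol, beside 31.3 kcal/mol computed in the conductor-like model of toluene, a distance of 0.6 kcal/mol, inside the margin; with nothing taken off the gap would be 0.4 kcal/mol: on this step the rule does worse than leaving the barrier as it is; the margin goes by the span's longer side, so a step past the end that lies nearer the median may still be inside it.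

How often such an estimate holds was counted on some computed cases of the class; for further cases it may hold less often.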